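A: On seeing `[NH2:4][c:9]1[cH:6][cH:5][nH]n1` and `[NH-][C+]1C[CH+]N[N-]1`, the forecaster thought of a hydrogen shift inside one molecule. It pictured the hydrogen bridging nitrogen and carbon in a small ring of four atoms.

B: The drawn structures say as much. N4-H4 breaks and C6-H4 forms, and C9 sits between N4 and C6. What did the forecaster make of that ring?

A: The forecaster reasoned that the migrating hydrogen could not line up with donor and acceptor at once. It expected a transition state poorly bonded on both sides, so both partial bonds should be long. The new bond to carbon was expected to be somewhat longer than the stretched bond to nitrogen.

B: And the height of the barrier?

A: The forecaster argued that the reactant ring is well stabilised and that the product would have lost this stabilisation. It pictured the product with a tetrahedral carbon and separated charges, and it expected that product to lie high above the reactant. From the costly shift and the costly product, the forecaster concluded that the barrier should exceed the usual range for tautomerisations.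

B: Where did it place the transition state?

A: The forecaster inferred that a product so unstable should give a late transition state, and that the hydrogen would already be close to carbon.

B: Then the calculation. Whose numbers are they?

A: Here is the provenance. The data set of Grambow, Pattanaik and Green reports no path followed down from this saddle point; it checked that the motion of the imaginary mode fits the bonds that change. The saddle point and the energies at B97-D3/def2-mSVP are the set's: electronic energies with zero-point energy in the gas phase, each side as the set optimised it. Ours, at B3LYP-D3(BJ)/def2-SVP on the set's geometries, are the bond orders (Wiberg, IAO basis), the IAO charges and any energy named at that level.

B: What is the geometry of the four-membered ring at the saddle point?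

A: The calculation gives lengths of 1.41 Å for C6-H4 and 1.44 Å for N4-H4 at the transition state. For reference, it gives N4-H4 measuring 1.02 Å in the reactant and C6-H4 measuring 1.10 Å in the product.

B: And the bond orders of the two bonds to hydrogen?

A: The calculation finds C6-H4 with a bond order of 0.43 at the transition state and N4-H4 with a bond order of 0.41. On how much each has changed: C6-H4 stands at 47% of its change in bond order, and N4-H4 stands at 57% of its change in bond order. On their mean: the two forming and breaking bonds have made 52% of their change in bond order on average.

B: What about the heavy-atom frame?

A: The calculation gives N4-C9 with a bond order of 1.46, C9-C6 with a bond order of 1.05 and C5-C6 with a bond order of 1.23. It also gives a synchronicity of 0.90 at the transition state, and the mode at the saddle point has a single imaginary frequency of 1948i cm-1.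

B: Do the charges say anything about the hydrogen?

A: The calculation assigns H4 with a charge of 0.25 e in the reactant and H4 with a charge of 0.26 e at the transition state. The accepting carbon appears as C6 with a charge of -0.27 e in the reactant and as C6 with a charge of -0.40 e at the transition state.

B: Now the energies.

A: The calculation gives a barrier of 80.0 kcal/mol above the reactant. For the two sides it gives a reaction energy that comes to 28.7 kcal/mol. The way back has a reverse barrier of 51.4 kcal/mol above the product.

B: Then item by item. The forming bond?

A: On C6-H4: the blind forecast of 1.42 Å for C6-H4 at the transition state is 0.01 Å longer than the calculated value and counts as a hit.

B: The breaking bond?

A: On N4-H4: the forecast of 1.38 Å for N4-H4 is 0.06 Å shorter than the calculated value and counts as a hit.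

B: The position of the transition state?

A: On that point: the blind forecast that the transition state would be late does not hold: the transition state is central.

B: And the barrier?

A: On the barrier: the blind forecast of 74.0 kcal/mol for the barrier lies 6.0 kcal/mol under the calculated value.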